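In `Fc1ccccc1[C:5]#[N+:3][S-:2].CC(=O)[C:9]#[CH:6]>>CC(=O)[c:9]1[s:2][n:3][c:5](-c2ccccc2F)[cH:6]1`, an ortho-fluorophenyl group sits on C5, the carbon end of the dipole, and C5 is joined to N3, which carries the positive formal charge and bears S2, the negatively charged terminus. On the alkyne, an acetyl group sits on C9, and C6 carries a hydrogen. As drawn, from left to right, this step is a 1,3-dipolar cycloaddition of a nitrile sulfide to an alkyne. C5-C6 and S2-C9 are the new bonds. The product is drawn with a five-membered ring that holds sulfur and nitrogen side by side.

From these structures one would expect the acetyl group to make the triple bond strongly electron poor. The forecaster judged the dipole to be fragile and high in energy, and it concluded that the barrier toward an activated alkyne should be low. The forecaster expected a strongly negative reaction energy, since a weak dipole would be consumed and two strong sigma bonds would replace two pi bonds.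

How high is the barrier? For the numbers that answer this, unless something else is named, an energy here is an electronic energy at ωB97M-V/def2-TZVP on geometries from B3LYP-D3(BJ)/def2-SVP in the gas phase, and a barrier is counted from the separated molecules. The calculation gives a barrier of 7.6 kcal/mol in electronic energy above the separated molecules at ωB97M-V/def2-TZVP//B3LYP-D3(BJ)/def2-SVP in the gas phase. The blind forecast of 9.0 kcal/mol for the barrier in electronic energy above the separated molecules at ωB97M-V/def2-TZVP//B3LYP-D3(BJ)/def2-SVP in the gas phase lies 1.4 kcal/mol over the calculated value and counts as a hit.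

The same saddle point can be quoted in other kinds of energy. Next comes a barrier of 8.1 kcal/mol in electronic energy with zero-point energy above the separated molecules at ωB97M-V/def2-TZVP//B3LYP-D3(BJ)/def2-SVP in the gas phase, and then a barrier of 7.9 kcal/mol in enthalpy above the separated molecules at ωB97M-V/def2-TZVP//B3LYP-D3(BJ)/def2-SVP in the gas phase. The step after that leads to a barrier of 20.2 kcal/mol in free energy (harmonic, 1 atm) above the separated molecules at ωB97M-V/def2-TZVP//B3LYP-D3(BJ)/def2-SVP in the gas phase. Going from electronic energy to free energy (harmonic, 1 atm) at B3LYP-D3(BJ)/def2-SVP in the gas phase raises the barrier, counted from the separated molecules, by 12.6 kcal/mol. The treatment of low modes after Grimme places each vibration's entropy between that of a harmonic oscillator and that of a free rotor, the softer the vibration the closer to the rotor, while zero-point energy and enthalpy stay harmonic. With that treatment the calculation arrives at a barrier of 21.4 kcal/mol in free energy (low modes after Grimme, 1 atm) above the separated molecules at ωB97M-V/def2-TZVP//B3LYP-D3(BJ)/def2-SVP in the gas phase. The standard state comes last, with a barrier of 18.3 kcal/mol in free energy (harmonic, 1 M) above the separated molecules at ωB97M-V/def2-TZVP//B3LYP-D3(BJ)/def2-SVP in the gas phase and a barrier of 19.5 kcal/mol in free energy (low modes after Grimme, 1 M) above the separated molecules at ωB97M-V/def2-TZVP//B3LYP-D3(BJ)/def2-SVP in the gas phase.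

Now the level of theory. On the geometries optimised at B3LYP-D3(BJ)/def2-SVP, the saddle point's and those of the minima on both sides, the barrier in electronic energy above the separated molecules in the gas phase comes to 3.2 kcal/mol at B3LYP-D3(BJ)/def2-SVP, 11.1 kcal/mol at B3LYP/6-31G(d), 9.1 kcal/mol at M06-2X/def2-TZVP, 4.3 kcal/mol at PBE0-D3(BJ)/def2-TZVP and 7.6 kcal/mol at ωB97M-V/def2-TZVP. Set against B3LYP-D3(BJ)/def2-SVP, B3LYP/6-31G(d)//B3LYP-D3(BJ)/def2-SVP raises the barrier, counted from the separated molecules, by 8.0 kcal/mol, both in electronic energy in the gas phase. In the same comparison, set against B3LYP-D3(BJ)/def2-SVP, M06-2X/def2-TZVP//B3LYP-D3(BJ)/def2-SVP raises the barrier, counted from the separated molecules, by 5.9 kcal/mol, both in electronic energy in the gas phase. The third comparison runs alike: set against B3LYP-D3(BJ)/def2-SVP, PBE0-D3(BJ)/def2-TZVP//B3LYP-D3(BJ)/def2-SVP raises the barrier, counted from the separated molecules, by 1.1 kcal/mol, both in electronic energy in the gas phase.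

Where the step leads is the last question. The path ends with a reaction energy of -80.1 kcal/mol in electronic energy between the minima at the two ends of the path at ωB97M-V/def2-TZVP//B3LYP-D3(BJ)/def2-SVP in the gas phase. Its counterpart is a reaction energy of -71.2 kcal/mol in electronic energy between the minima at the two ends of the path at B3LYP-D3(BJ)/def2-SVP in the gas phase. The step also has a reaction energy of -91.8 kcal/mol in electronic energy between the separate, relaxed molecules of the two sides at ωB97M-V/def2-TZVP//B3LYP-D3(BJ)/def2-SVP in the gas phase. The blind forecast of -70.0 kcal/mol for the reaction energy in electronic energy between the separate, relaxed molecules of the two sides at ωB97M-V/def2-TZVP//B3LYP-D3(BJ)/def2-SVP in the gas phase lies 21.8 kcal/mol over the calculated value.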